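`COc1ccccc1[C:7]1=[C:2](Cl)[CH2:5][C:8](=[O:1])[CH2:4]1`

C5-C8 and C4-C8 have to break, and the new double bonds C5-C2 and C7-C4 have to be made, in `COc1ccccc1[C:7]1=[C:2](Cl)[CH2:5][C:8](=[O:1])[CH2:4]1>>COc1ccccc1[C:7]([C:2](Cl)=[CH2:5])=[CH2:4].[C-:8]#[O+:1]`.

The step drawn here, read from left to right, is a cheletropic loss of carbon monoxide from a cyclic ketone to a diene.

What is the starting molecule? It is a carbocycle of five ring atoms: C7, C2, C5, C8 and C4. The ring holds one carbonyl group and one carbon-carbon double bond. C8 is the carbonyl carbon, joined to O1 by a double bond and flanked by the two methylene carbons C5 and C4. The ring double bond is C2-C7.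

What stands on the reacting atoms? C2 bears a chlorine atom and is joined to C5. C7 bears an aryl ring, which has a methoxy group on the carbon next to the point of attachment, and is joined to C4. C5 and C4 carry hydrogens alone. The two sides of the ring therefore differ: chlorine on one, the methoxy-substituted aryl ring on the other.

What happens to the bonds? C5-C8 breaks and C4-C8 breaks, and C8 departs from the ring with O1. C8-O1 rises to a triple bond, drawn with a negative formal charge on C8 and a positive one on O1. C2-C7 drops to a single bond. C5-C2 rises to a double bond, and so does C7-C4.

What is new in the products? The ring has opened to the diene `[CH2:5]=[C:2](Cl)[C:7](=[CH2:4])c1ccccc1OC`, an open chain in which C5 and C4 are now methylene ends. Beside it stands carbon monoxide, `[C-]#[O+]`.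

Counted from the reactant at its lowest located minimum: electronic energies, gas phase, geometries from B3LYP-D3(BJ)/def2-SVP throughout.

At B3LYP/def2-SVP this step's barrier is 58.6 kcal/mol, at B3LYP-D3(BJ)/def2-SVP 56.6 kcal/mol: a move by -2.0 kcal/mol.

For that change the class's median is -1.1 kcal/mol over 378 steps computed alike; eight of ten lie between -1.8 kcal/mol and -0.6 kcal/mol; this step lies under the lower end of that span.

For a next step of this class computed alike: add the class's median to the barrier at B3LYP/def2-SVP and allow for 0.7 kcal/mol: so near the sum came to the barrier at B3LYP-D3(BJ)/def2-SVP in eight of ten or more of these steps.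

On this step itself 58.6 kcal/mol with the median added gives 57.5 kcal/mol, 0.9 kcal/mol from the 56.6 kcal/mol at B3LYP-D3(BJ)/def2-SVP: outside that allowance.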